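I start with what is drawn: `CC(=O)[N-:2]/[N+:5](C)=[N:3]/C1CC1.C[CH:8]=[CH2:7]>>CC(=O)[N:2]1[N:5](C)[N:3](C2CC2)[C@@H:8](C)[CH2:7]1`. N2 carries the acetyl group and the negative formal charge. N5 is the middle nitrogen; it carries a methyl group and the positive formal charge. N3 carries the cyclopropyl group and is double-bonded to N5. On the alkene, C8 carries a methyl group and C7 is the methylene end.

Now I pair the ends. N3-C8 forms. N2-C7 forms. So the cyclopropyl-bearing nitrogen meets the methyl-bearing carbon, and the acetyl-bearing nitrogen meets the methylene end. N3-N5 drops to a single bond, and C8-C7 drops to a single bond. The product is a five-membered ring of three nitrogens and two carbons.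

The step drawn here, read from left to right, is a 1,3-dipolar cycloaddition of an azimine to an alkene.

I have the bonds, so I turn to the energy. How high is the barrier? From which starting point do I count it? Does the number hold when the level changes? I fix the convention now: barriers are counted from the separated molecules; unless something else is named they are given in electronic energy, in the gas phase, at ωB97M-V/def2-TZVP//B3LYP-D3(BJ)/def2-SVP. The endo saddle point carries a 14.6 kcal/mol barrier in electronic energy above the separated molecules at ωB97M-V/def2-TZVP//B3LYP-D3(BJ)/def2-SVP in the gas phase.

Now the starting point. The same saddle point also carries a 19.3 kcal/mol barrier in electronic energy above the complex of the two partners at ωB97M-V/def2-TZVP//B3LYP-D3(BJ)/def2-SVP in the gas phase. How far apart do the two zeros lie? Counted from the complex of the two partners the barrier in electronic energy at B3LYP-D3(BJ)/def2-SVP in the gas phase is 6.8 kcal/mol higher than counted from the separated molecules. Keep basis-set superposition in mind: with a double-zeta basis, partners that sit close use each other's basis functions, so the complex and the saddle point both come out a few kcal/mol too low relative to the separated molecules.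

I note that and move on to the next question. I keep the geometries and change only the level. What does each level give? On the geometries optimised at B3LYP-D3(BJ)/def2-SVP, the saddle point's and those of the minima on both sides, the barrier in electronic energy above the separated molecules in the gas phase comes to 7.5 kcal/mol at B3LYP-D3(BJ)/def2-SVP, 7.6 kcal/mol at B3LYP-D3(BJ)/6-31G(d), 12.5 kcal/mol at M06-2X/6-311+G(d,p), 15.2 kcal/mol at M06-2X/def2-TZVP and 14.6 kcal/mol at ωB97M-V/def2-TZVP.

I take the shifts one at a time, beginning with the other hybrid entry. Set against B3LYP-D3(BJ)/def2-SVP, B3LYP-D3(BJ)/6-31G(d)//B3LYP-D3(BJ)/def2-SVP moves the barrier, counted from the separated molecules, by 0.1 kcal/mol, which counts as about the same, both in electronic energy in the gas phase. I go on to the first of the two remaining comparisons. Set against B3LYP-D3(BJ)/def2-SVP, M06-2X/6-311+G(d,p)//B3LYP-D3(BJ)/def2-SVP raises the barrier, counted from the separated molecules, by 5.0 kcal/mol, both in electronic energy in the gas phase. I finish the comparisons with the last one. Set against B3LYP-D3(BJ)/def2-SVP, M06-2X/def2-TZVP//B3LYP-D3(BJ)/def2-SVP raises the barrier, counted from the separated molecules, by 7.6 kcal/mol, both in electronic energy in the gas phase.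

One question remains: where does the step lead? The ring is closed at the far end of the path. The step carries a -28.6 kcal/mol reaction energy in electronic energy between the minima at the two ends of the path at B3LYP-D3(BJ)/def2-SVP in the gas phase. The same step carries a -32.8 kcal/mol reaction energy in electronic energy between the minima at the two ends of the path at ωB97M-V/def2-TZVP//B3LYP-D3(BJ)/def2-SVP in the gas phase.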